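Let us start with what we can read off the board. We draw the fluoro reaction as `O=c1o[cH:6][cH:8][cH:2][c:1]1F.CC(C)(C)[C:4]#[CH:7]>>CC(C)(C)[C:4]1=[CH:7][C@@H:6]2OC(=O)[C@@:1]1(F)[CH:2]=[CH:8]2`. The chloro member swaps in `O=c1o[cH:6][cH:8][cH:2][c:1]1Cl` and keeps the same alkyne, `[CH:7]#[C:4]C(C)(C)C`. The one change is the halogen on C1, and C1 is itself a reacting atom: C1-C4 forms there. C1 also sits next to the ring carbonyl carbon. Its new partner, C4, carries the tert-butyl group. At the other end of the ring, C6 sits on the ring oxygen, and C6-C7 forms to the terminal alkyne carbon.

Here is what one would expect from the drawing alone. The forecaster reasoned that chlorine should lower the empty orbital of the ring more effectively, since fluorine's lone pairs would push back into it. That alone would favour the chloro member. The forecaster argued that two things would pull the other way. It reasoned that C1 would turn from trigonal to tetrahedral and that fluorine should ease that change. It also expected the larger chlorine to press against the tert-butyl group on C4. The forecaster judged these two to outweigh the first, and it guessed that the fluoro member would have the lower barrier by a stated gap.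

Now for the energies: the level is ωB97M-V/def2-TZVP//B3LYP-D3(BJ)/def2-SVP in the gas phase and the energies are given in electronic energy, unless something else is named; a barrier is counted from the separated molecules. The barrier in electronic energy above the separated molecules at ωB97M-V/def2-TZVP//B3LYP-D3(BJ)/def2-SVP in the gas phase of the fluoro member lies 2.3 kcal/mol below that of the chloro member. On the direction, the blind forecast that the fluoro member would have the lower barrier holds: the barrier in electronic energy above the separated molecules at ωB97M-V/def2-TZVP//B3LYP-D3(BJ)/def2-SVP in the gas phase for the fluoro member, 22.1 kcal/mol, is lower than that for the chloro member, 24.4 kcal/mol. The blind forecast of 1.5 kcal/mol for the gap by which the fluoro member would lie below the other, both barriers taken in electronic energy above the separated molecules at ωB97M-V/def2-TZVP//B3LYP-D3(BJ)/def2-SVP in the gas phase, came out 0.8 kcal/mol too small, which counts as a hit.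

We turn to the two transition states and take them piece by piece. Bond orders are Wiberg bond orders in the IAO basis and charges are IAO charges, at B3LYP-D3(BJ)/def2-SVP. The transition state is early in both members.

The halogen stands on C1. That carbon is the next thing to ask about. At this atom, the charge on C1 at the transition state of the fluoro member, 0.21 e, is more positive than that at the transition state of the chloro member, -0.10 e. Across the forming C1-C4 contact, the calculation shows C4 with a charge of -0.01 e at the transition state of the fluoro member beside C4 with a charge of 0.01 e at the transition state of the chloro member.

What about the two forming bonds in each member? C6-C7 is further along than C1-C4 at the transition state of the fluoro member, and C6-C7 is further along than C1-C4 at the transition state of the chloro member. How evenly do they change? The synchronicity at the transition state of the chloro member, 0.62, is smaller than that at the transition state of the fluoro member, 0.73. For the overall progress and the atoms at the other end, the two members are about the same in the mean share of their change in bond order that the two forming bonds have made, the charge on C6 and the charge on C7, all at the transition state.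

Now we follow the step to its end, where the reaction energy in electronic energy between the separate, relaxed molecules of the two sides at ωB97M-V/def2-TZVP//B3LYP-D3(BJ)/def2-SVP in the gas phase for the chloro member, -35.0 kcal/mol, is higher than that for the fluoro member, -40.3 kcal/mol. We finish with the two barriers at the geometry's own level, where the barrier in electronic energy above the separated molecules at B3LYP-D3(BJ)/def2-SVP in the gas phase for the fluoro member, 16.1 kcal/mol, is lower than that for the chloro member, 17.6 kcal/mol.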